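Which bonds change in the step `C[Si](C)(C)[N:8]=[N+:9]=[N-:3].CN(C)[CH:1]=[CH2:2]>>CN(C)[C@H:1]1[N:8]([Si](C)(C)C)[N:9]=[N:3][CH2:2]1`, and how high is its barrier?

In `C[Si](C)(C)[N:8]=[N+:9]=[N-:3]`, N8 carries a trimethylsilyl group, its silicon bonded directly to N8, and N3 at the other end of the nitrogen chain carries no substituent. In `[CH2:2]=[CH:1]N(C)C`, C1 carries a dimethylamino group and one hydrogen, and C2 is a methylene end with two hydrogens. As drawn, from left to right, this step is a 1,3-dipolar cycloaddition of an azide to an alkene.

The azide is a chain of three nitrogen atoms, N8, N9 and N3, linked by two drawn double bonds, with a formal positive charge on N9 and a formal negative charge on N3. The alkene is a pair of carbons, C1 and C2, joined by a double bond, and the nitrogen of the dimethylamino group is joined to C1 by a single bond. The two ends of the nitrogen chain bond to the two alkene carbons. N8, the nitrogen with the silyl group, bonds to C1, the carbon with the amino group: N8-C1 forms. N3 bonds to the methylene carbon: N3-C2 forms. The middle nitrogen, N9, bonds to neither carbon. N8-N9 drops to a single bond, and C1-C2 drops to a single bond.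

The product `CN(C)[C@@H:1]1[CH2:2][N:3]=[N:9][N:8]1[Si](C)(C)C` holds a new ring of five atoms and no formal charges, with a double bond drawn between N9 and N3. C1 now bears the dimethylamino group, one hydrogen, N8 and C2, and is a stereocentre; N8 bears the trimethylsilyl group, C1 and N9.

The geometries come from B3LYP-D3(BJ)/def2-SVP; the barriers, electronic energies in the gas phase, count from the separated molecules. +6.0 kcal/mol: by so much this step's barrier moves from B3LYP-D3(BJ)/def2-SVP, 14.9 kcal/mol, to ωB97M-V/def2-TZVP, 20.9 kcal/mol. Its class, 443 steps computed alike, has a median of +6.3 kcal/mol for that change, with eight of ten from +5.4 kcal/mol to +7.2 kcal/mol: this step lies inside that span. A next step of this class computed alike: its barrier at B3LYP-D3(BJ)/def2-SVP plus the class's median, give or take 0.9 kcal/mol, is what to expect at ωB97M-V/def2-TZVP: it held in eight of ten or more of these steps. For this step too the sum came within the allowance: 21.2 kcal/mol, 0.3 kcal/mol from its barrier at ωB97M-V/def2-TZVP.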